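`N[CH:2]=[CH2:9].N=[C:4]=[O:8]`

Bonds to make and break among C2, C9, C4 and O8: `N[CH:2]=[CH2:9].N=[C:4]=[O:8]>>[H]/N=[C:4]1\[O:8][CH:2](N)[CH2:9]1`. A carbon-carbon bond forms, a carbon-oxygen bond forms, a carbon-carbon double bond becomes a single bond and a carbon-oxygen double bond becomes a single bond: this step and the other members of its class, steps that start from two molecules, taken from a public data set and computed anew, share this pattern of bonds. Of a structure only the changing bonds, and which of them have an atom in common, decide on membership; 10 non-hydrogen atoms is the largest member's size.

One molecule is vinylamine, `[CH2:9]=[CH:2]N`: C2 and C9 are the two alkene carbons, C2 carries the amino group and one hydrogen, and C9 is the methylene end. The other is isocyanic acid, `N=[C:4]=[O:8]`, with C4 in the middle, double-bonded to O8 on one side and on the other to a nitrogen that carries one hydrogen. O8 is a terminal oxygen with no other neighbour. The pairing runs crosswise: C4-C9 is a new bond from the methylene end to the central carbon, and C2-O8 is a new bond from the amino-bearing carbon to the oxygen. C2-C9 drops to a single bond and C4-O8 drops to a single bond. At the saddle point C2, C9, C4 and O8 form a ring of four atoms. The product, `[H]/N=[C:4]1/[CH2:9][CH:2](N)[O:8]1`, has a new four-membered ring of three carbons and one oxygen. C2 now bears O8 beside its amino group and hydrogen, C9 has become a ring methylene bonded to two carbons, and C4 bears O8, C9 and an exocyclic double bond to the nitrogen.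

Barriers from the separated molecules, in electronic energy, in the gas phase, on geometries optimised at B3LYP-D3(BJ)/def2-SVP. The barrier of this step: 26.1 kcal/mol at B3LYP-D3(BJ)/def2-SVP; 25.8 kcal/mol at ωB97M-V/def2-TZVP; the move, -0.3 kcal/mol. Among the 193 steps of its class computed alike the median move is +1.0 kcal/mol; between -0.5 kcal/mol and +3.1 kcal/mol lie eight of ten: this step lies inside that span. Here the allowance outweighs the class's median move, +1.0 kcal/mol; take the barrier at B3LYP-D3(BJ)/def2-SVP of a next step computed alike and add the median of its class; the barrier at ωB97M-V/def2-TZVP should lie within 2.1 kcal/mol of that: in the class itself that held for eight of ten or more of the steps. This step's own barriers, 26.1 kcal/mol at B3LYP-D3(BJ)/def2-SVP and 25.8 kcal/mol at ωB97M-V/def2-TZVP, differ by 0.3 kcal/mol; with the median added the sum reads 27.1 kcal/mol and misses by 1.3 kcal/mol: within the allowance; here the barrier at B3LYP-D3(BJ)/def2-SVP taken as it is lies nearer than the sum. This step belongs to the 193 steps counted.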